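How high is the barrier for this aryl ring to swing past its neighbour? Turn to the drawing.

`[cH:10]1ccc[c:5]([c:8]1-[c:9]1[c:1]2c([NH2:3])ncnn2c([C@@H]2O[C@H](CO)[C@H]([C@H]2O)O)[cH:2]1)[F:7]`

You see a fused bicyclic core in which the ring carrying C9 shares an edge with a ring rich in nitrogen. An amino group, holding H3, sits on the carbon bonded to C1. A sugar ring, with its hydroxymethyl group and its pair of hydroxyl groups, hangs from the carbon bonded to C2. A fluorobenzene ring joins the core through the single bond C8-C9. Both geometries and energies were computed with a neural network potential named OrbMol v2. What moves here? The fluorobenzene ring turns about C8-C9 while you hold the core in view. What happens here is a biaryl-type turn through the plane. Which atoms flank that bond? Next to the axis, C5 bears a fluorine, C10 bears a hydrogen, C1 belongs to a fused ring and C2 bears a hydrogen. Which edges meet on the way through? Going through the plane brings C5 past C2 and C10 past C1.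

The drawing leaves the shape of the crossing open, so put your questions to it. How far do the rings come into line? The angle between the two ring planes reads 20° in the transition state, against about 55° in the form it leaves and about 55° in the form it reaches. The dihedral angle C5-C8-C9-C1 measures 156° at the saddle point. The potential mimics ωB97M-V with def2-TZVPD. Which contact do you watch on the fluorine edge? On the edge where C5 faces C2, the closest contact at the transition state is F7···H2 at 2.13 Å. And on the other edge? Where C10 passes C1, H10···H3 closes to 1.74 Å at the transition state. Does the axis stretch at the crossing? At the transition state C8-C9 measures 1.49 Å; it is 1.47 Å in the form it leaves and 1.47 Å in the form it reaches. Does the angle at C9 open? The angle C8-C9-C1 is 127° in the form it leaves, 132° in the transition state and 127° in the form it reaches.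

Now for the energies. Barriers start from the starting form, in gas-phase electronic energy. You pay for the turn with a climb of 12.8 kcal/mol to the saddle point. The path began from one starting conformer. How do the two ends compare? The end minus the start comes to 0.3 kcal/mol, and the two count as level. What stays outside this walk? A second flat form, C5 beside C1, was left out.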